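`COC(=O)C[C:4](=[O:6])[SiH3:3]`

Si3-O6 has to form and Si3-C4 has to break in `COC(=O)C[C:4](=[O:6])[SiH3:3]>>COC(=O)C[C:4][O:6][SiH3:3]`. The step drawn here, read from left to right, is a 1,2-shift of silicon from carbon to oxygen in an acylsilane. The reactant carries two carbonyl groups, a methyl ester at one end of the chain and the acyl carbon C4 at the other, with a single methylene carbon between them. C4 is double-bonded to O6 and single-bonded to that methylene carbon and to Si3, a silicon bearing three hydrogens. In the product Si3 is bound to O6, and C4-O6 drops to a single bond. C4 bears two bonds, one to O6 and one to the methylene carbon, and no hydrogen: the product is drawn as a carbene carrying a silyloxy group on C4. Every barrier here is an electronic energy at B3LYP-D3(BJ)/def2-SVP; the zero of every barrier is the reactant at its lowest located minimum; the structures are the gas-phase ones throughout, and a solvent model is laid on them in single-point calculations. For this step a barrier of 39.4 kcal/mol in the gas phase stands beside one of 39.9 kcal/mol in a conductor-like polarizable continuum model of toluene, a shift of +0.5 kcal/mol with the change of medium. Across the 105 steps counted in this class, the median of the shifts is +0.5 kcal/mol, and +0.1 kcal/mol to +0.9 kcal/mol is the span of eight in ten; this step belongs to those counted and lies within that span. If a further step of this class is in question, its barrier in the gas phase plus 0.5 kcal/mol stands for the one in the conductor-like model of toluene, plus or minus 0.4 kcal/mol, the span's greatest distance from the median; the margin speaks of the shift alone and leaves open whether the continuum model is right; at 0.4 kcal/mol the margin is over half of the median's 0.5 kcal/mol: the rule says which way the barrier shifts rather than how far. For the step at hand, 39.4 kcal/mol plus 0.5 kcal/mol gives 39.9 kcal/mol, the very value computed in the conductor-like model of toluene, to the tenth; without the 0.5 kcal/mol of the rule the gap is 0.5 kcal/mol. With the geometries unchanged, a better level, ωB97M-V/def2-TZVP, gives this step a gas-phase barrier of 32.3 kcal/mol.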